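Which groups sit on and next to the reacting atoms? The step as drawn is `C[N+:3]([C-:9](c1cccc(C#N)c1)[CH:1]=[CH2:7])=[CH2:5]>>C[N:3]1[C:9](c2cccc(C#N)c2)=[CH:1][CH2:7][CH2:5]1`. As drawn, from left to right, this step is a 1,5-electrocyclisation of a C-vinyl azomethine ylide.

What does the reactant carry at those atoms? It is a neutral molecule with two formal charges, plus on N3 and minus on C9. N3 bears a methyl group, a single bond to C9 and a double bond to C5, a methylene end. C9 bears a phenyl ring with a cyano group in the meta position, and it is joined to C1. C1 carries one hydrogen and a double bond to C7, a second methylene end.

What is the product? It is an uncharged molecule built on a five-membered ring that holds one nitrogen and one carbon-carbon double bond. The ring runs N3, C9, C1, C7, C5 and back to N3.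

Which bonds differ between the two sides? There is one new bond: C5-C7 forms and closes the ring. N3-C5 drops to a single bond. C1-C7 drops to a single bond. C9-C1 rises to a double bond. No bond breaks, and both formal charges are gone on the product side.

By reaction energy is meant the difference between the reactant and the product, each at its lowest located minimum; all energies are electronic energies in the gas phase; the geometries come from B3LYP-D3(BJ)/def2-SVP and stay the same at both levels.

For this step the calculation gives a reaction energy of -37.9 kcal/mol at B3LYP-D3(BJ)/def2-SVP and of -35.6 kcal/mol at B3LYP-D3(BJ)/def2-TZVP: a shift of +2.3 kcal/mol.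

Within the class, over 124 counted steps, the shift has a median of +2.9 kcal/mol, eight of ten from +2.3 kcal/mol to +3.9 kcal/mol; among those counted, this step lies at the lower end of that span.

Given a further step of the class, its reaction energy at B3LYP-D3(BJ)/def2-SVP plus 2.9 kcal/mol stands for the one at B3LYP-D3(BJ)/def2-TZVP, with a margin of 1.0 kcal/mol, that span's farthest reach from its median; that margin is on the change of level alone.

Applied to this step, the rule turns -37.9 kcal/mol into -35.0 kcal/mol (plus 2.9 kcal/mol); the calculation at B3LYP-D3(BJ)/def2-TZVP has -35.6 kcal/mol; the difference, 0.6 kcal/mol, is inside the margin. B3LYP-D3(BJ)/def2-TZVP puts this step's reaction energy too high: on the same geometries ωB97M-V/def2-TZVP gives -46.0 kcal/mol.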